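The two ethers `[CH2:9]=[CH:5][O:1][CH2:7][C:6](=[CH2:8])OC` and `[CH2:9]=[CH:5][O:1][CH2:7][C:6](=[CH2:8])C#N` share one skeleton and differ only in the group on C6, a methoxy group in one and a cyano group in the other. The labelled reaction of the methoxy member is `CO[C:6]([CH2:7][O:1][CH:5]=[CH2:9])=[CH2:8]>>CO[C:6](=[CH2:7])[CH2:8][CH2:9][CH:5]=[O:1]`. As drawn, O1-C7 breaks and C9-C8 forms, and the reacting atoms close a ring of six atoms, a chair in both members. C6 itself keeps all its neighbours. It stands between C7 and C8, next to one end of each changing bond, and the group on it is attached to a carbon-carbon double bond on both sides of the equation.

The forecaster reasoned that the effect of either group on reactant and product would largely cancel, and that any difference should arise at the transition state. It thought that C6 would carry radical-like and partly negative character there, which a cyano group should stabilise. A methoxy group, the forecaster argued, would offer that centre nothing it could use and should make its member somewhat sluggish. The forecaster expected a clear gap in favour of the cyano member, and it reasoned that the gap should stay limited since the group sits off the ends of the changing bonds.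

A convention comes ahead of the energies: unless something else is named, an energy here is an electronic energy at M06-2X/def2-TZVP on geometries from B3LYP-D3(BJ)/def2-SVP in the gas phase, and a barrier is counted from the reactant at its lowest located minimum. On the order of the two members, the blind forecast that the cyano member would have the lower barrier holds: the barrier in electronic energy above the reactant at its lowest located minimum at M06-2X/def2-TZVP//B3LYP-D3(BJ)/def2-SVP in the gas phase for the methoxy member, 38.5 kcal/mol, is higher than that for the cyano member, 31.1 kcal/mol. The calculation gives the difference directly: the barrier in electronic energy above the reactant at its lowest located minimum at M06-2X/def2-TZVP//B3LYP-D3(BJ)/def2-SVP in the gas phase of the cyano member lies 7.4 kcal/mol below that of the methoxy member. As to its size, the blind forecast of 2.5 kcal/mol for the gap by which the cyano member would lie below the other, both barriers taken in electronic energy above the reactant at its lowest located minimum at M06-2X/def2-TZVP//B3LYP-D3(BJ)/def2-SVP in the gas phase, came out 4.9 kcal/mol too small. For where the step ends, the calculation finds that the reaction energy in electronic energy between the separate, relaxed molecules of the two sides at M06-2X/def2-TZVP//B3LYP-D3(BJ)/def2-SVP in the gas phase for the methoxy member, -16.5 kcal/mol, and that for the cyano member, -16.1 kcal/mol, are about the same.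

The transition states can then be taken bond by bond. O1-C7 ends on C7, a neighbour of the varied carbon, and here the calculation finds that O1-C7 at the transition state of the methoxy member, 1.91 Å, is longer than that bond at the transition state of the cyano member, 1.80 Å. C9-C8 ends on the other neighbour, and C9-C8 at the transition state of the cyano member, 2.19 Å, is shorter than that bond at the transition state of the methoxy member, 2.40 Å.

How far the bonds have changed needs a definition: the bond orders are of Wiberg's kind, in the IAO basis, at B3LYP-D3(BJ)/def2-SVP. By that yardstick the mean share of their change in bond order that the two forming and breaking bonds have made at the transition state of the methoxy member, 40%, and that at the transition state of the cyano member, 42%, are about the same, and the transition state is central in both members. How evenly the two bonds change is a separate matter, and the calculation finds that the synchronicity at the transition state of the cyano member, 0.93, is larger than that at the transition state of the methoxy member, 0.71. Within the methoxy member the sequence is settled: at the transition state of the methoxy member, O1-C7 is further along than C9-C8.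

At the geometries' own level, the barrier in electronic energy above the reactant at its lowest located minimum at B3LYP-D3(BJ)/def2-SVP in the gas phase for the cyano member, 27.0 kcal/mol, is lower than that for the methoxy member, 31.8 kcal/mol.

Which distance at the transition state goes with the barrier in this pair?

In this pair the lower barrier in electronic energy above the reactant at its lowest located minimum at M06-2X/def2-TZVP//B3LYP-D3(BJ)/def2-SVP in the gas phase goes with the shorter C9-C8 distance at the transition state.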